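`C[Si](C)(C)[CH:3]=[N+:2]=[N-:7].C/[CH:9]=[CH:4]/C=O`

Look at the ring before anything else. The reacting atoms are C3, N2 and N7 of one molecule and C9 and C4 of the other, and they close a ring of five atoms. The three-atom partner is `C[Si](C)(C)[CH:3]=[N+:2]=[N-:7]`: C3 carries the trimethylsilyl group and one hydrogen, N2 sits in the middle with the formal positive charge, and N7 is the terminal nitrogen with the formal negative charge. The two-atom partner is `C/[CH:9]=[CH:4]/C=O`: C9 bears the methyl group, C4 bears the aldehyde group, and the two are joined by a double bond with the substituents trans across it. The transition state has this partner in its s-trans shape.

What has to happen to reach `C[Si](C)(C)[C@@H:3]1[N:2]=[N:7][C@H:9](C)[C@H:4]1C=O`? C3-C4 forms and N7-C9 forms. C4-C9 drops to a single bond, and C3-N2 drops to a single bond as well. In the product C3 and C9 each hold one ring nitrogen, and the silyl carbon is joined to the carbon that carries the aldehyde.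

That leaves you with questions the drawing cannot answer. Where along the path does the transition state lie? How long are the two new bonds there? How high is the top?

You need conventions before you can read anything. On the bonding side, the charges are IAO charges and the bond orders are of Wiberg's kind, in the IAO basis. On the energy side, energies are given in electronic energy at B3LYP-D3(BJ)/def2-SVP in the gas phase, unless something else is named, and a barrier is counted from the complex of the two partners.

How many stages does the path have? In the calculation the path runs in one stage. Where is the summit? The transition state comes at 48% of the stretch of the path in which the bonds change. Keep your eye on the two gaps that must close, one between carbons and one between nitrogen and carbon: at 48% of the stretch of the path in which the bonds change the electronic energy at B3LYP-D3(BJ)/def2-SVP in the gas phase is 18.5 kcal/mol above the complex of the two partners, with C3-C4 at 2.26 Å (bond order 0.34), N7-C9 at 2.07 Å (0.42). And how is that position to be judged? Here judged by how far the bond changes have come, the transition state is early.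

You may ask when each new bond passes its midpoint. For the carbon-carbon contact, C3-C4 reaches half of its change at 58% of the stretch of the path in which the bonds change. For the nitrogen-carbon contact, N7-C9 reaches half of its change at 53% of that stretch.

Now move on past the summit and look at the same two distances again, and at the energy beside them: at 76% of the stretch of the path in which the bonds change the electronic energy at B3LYP-D3(BJ)/def2-SVP in the gas phase is 7.4 kcal/mol above the complex of the two partners, with C3-C4 at 1.94 Å (bond order 0.70), N7-C9 at 1.77 Å (0.77).

Where does the stretch end? Look once more at the ring, now with both contacts at their final values for this stretch: at 100% of that stretch the energy is -10.4 kcal/mol, with C3-C4 at 1.65 Å (bond order 0.90), N7-C9 at 1.56 Å (0.93).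

That leaves the height of the top. The path itself yields a barrier of 18.5 kcal/mol in electronic energy above the complex of the two partners at B3LYP-D3(BJ)/def2-SVP in the gas phase. Do you get another figure if the energy is taken again on the same geometries? The second evaluation gives a barrier of 20.5 kcal/mol in electronic energy above the complex of the two partners at ωB97M-V/def2-TZVP//B3LYP-D3(BJ)/def2-SVP in the gas phase.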